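Question: how does the oxetane `CO[C@H]1CO[C@H]1C` expel methane from a single ring carbon, where on the path does the transition state lie, and how high is the barrier?

Start with the drawn structures. The labelled reaction is `CO[C@H]1C[O:7][C@H:2]1[CH3:1]>>CO[C@H]1C[O+:7]=[C-:2]1.[CH4:1]`. The reactant is a ring of four atoms that contains the oxygen O7. The ring carbon C2 is bonded to O7, to the hydrogen H2, to the methyl carbon C1 and to the neighbouring ring carbon, which carries a methoxy group. Three bonds change as drawn. C2-H2 breaks. C2-C1 breaks. C1-H2 forms, and methane leaves. The ring fragment that remains is drawn with a negative formal charge on C2 and a positive one on O7, joined by a double bond. The reacting atoms C1, C2 and H2 form a ring of three atoms in the transition state. No second molecule takes part.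

What would one expect from the structures alone? The forecaster reasoned that two sigma bonds at one carbon must be given up for one new bond to hydrogen, and it reasoned that the divalent carbon left behind would be high in energy even with help from the lone pair of the neighbouring oxygen. The forecaster expected the small ring to make this worse, and it thought the methoxy group would be a spectator. A very costly barrier was therefore expected. On the sequence, the forecaster argued that the light hydrogen would move at once, so that C2-H2 should change before C2-C1. The forecaster held that so costly a step should have a late transition state. It also expected one continuous descent behind the barrier, so the path should run in one stage.

Now follow the path. Two conventions are needed: barriers are counted from the minimum at the reactant end of the path; unless something else is named they are given in electronic energy, in the gas phase, at B3LYP-D3(BJ)/def2-SVP. Further, by bond order is meant the Wiberg bond order in the IAO basis, by charge the IAO charge.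

Look at the three-atom ring near the reactant end, and at the length of C2-C1 there: 4% into the stretch of the path in which the bonds change, the electronic energy at B3LYP-D3(BJ)/def2-SVP in the gas phase stands at 51.3 kcal/mol above the minimum at the reactant end of the path; C1-H2 is 2.26 Å long (bond order 0.00), C2-H2 is 1.09 Å long (0.94), C2-C1 is 2.11 Å long (0.85).

Where does the top of the path come? The calculation gives that the transition state comes at 35% of the stretch of the path in which the bonds change. On the position: the blind forecast that the transition state would be late does not hold: judged by how far the bond changes have come, the transition state is early.

How high is that top? The calculation gives a barrier of 88.5 kcal/mol in electronic energy above the minimum at the reactant end of the path at B3LYP-D3(BJ)/def2-SVP in the gas phase. For the same geometry the calculation also gives a barrier of 93.1 kcal/mol in electronic energy above the minimum at the reactant end of the path at ωB97M-V/def2-TZVP//B3LYP-D3(BJ)/def2-SVP in the gas phase. On the height: the blind forecast of 85.0 kcal/mol for the barrier in electronic energy above the minimum at the reactant end of the path at B3LYP-D3(BJ)/def2-SVP in the gas phase came out 3.5 kcal/mol too low.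

Do the bonds change one by one? For the carbon-carbon bond, C2-C1 is half changed at 38% of the stretch of the path in which the bonds change. For the two bonds to hydrogen, C2-H2 is half changed at 41% of that stretch, and C1-H2 is half changed at 42% of that stretch. On the sequence: the blind forecast that C2-H2 would change before C2-C1 along the path stays open: the calculation does not settle it.

Next, look at the product end, at the place of H2 and at the distance between the methyl carbon and the ring carbon: 97% into the stretch of the path in which the bonds change, the electronic energy at B3LYP-D3(BJ)/def2-SVP in the gas phase stands at 69.8 kcal/mol above the minimum at the reactant end of the path; C1-H2 is 1.10 Å long (bond order 0.92), C2-H2 is 2.06 Å long (0.05), C2-C1 is 2.84 Å long (0.06).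

What remains is the shape of the path between these two ends: the blind forecast that the path would run in one stage holds: the path runs in one stage.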